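The question is which bonds this step makes and what it turns its two molecules into. On the left stands the diazo compound `C[CH:1]=[N+:4]=[N-:2]`: C1 carries a methyl group and one hydrogen and is doubly bonded to N4, which bears a formal positive charge, while the terminal N2 bears a formal negative charge. Beside it stands the imine `C/[N:7]=[CH:6]/CCC#N`: N7 carries a methyl group, and C6, doubly bonded to N7, carries one hydrogen and a chain of two methylene groups that ends in a cyano group. On the right stands one neutral molecule, `C[C@@H:1]1[N:4]=[N:2][N:7](C)[C@@H:6]1CCC#N`. As drawn, from left to right, this step is a 1,3-dipolar cycloaddition of a diazo compound to an imine. The product is a five-membered ring of two carbons and three nitrogens, running C1, N4, N2, N7, C6 and back to C1. Two bonds form: C1-C6 joins the carbon of the diazo compound to the imine carbon, and N2-N7 joins the terminal nitrogen of the diazo compound to the imine nitrogen. No bond breaks outright. C1-N4 drops to a single bond, and C6-N7 drops to a single bond. The formal charges on N4 and N2 are gone on the product side. C1 and C6 each carry four different groups in the product, which is drawn with a defined configuration at both. By reaction energy is meant the difference between the separate, relaxed molecules of the two sides; both levels are run on one set of geometries, from B3LYP-D3(BJ)/def2-SVP; the comparison is of electronic energies in the gas phase. This step's reaction energy is -25.9 kcal/mol at M06-2X/def2-TZVP and -29.2 kcal/mol at ωB97M-V/def2-TZVP, a shift of -3.3 kcal/mol. Within the class, over 68 counted steps, shifts run from -4.2 kcal/mol to -2.9 kcal/mol in eight cases of ten, with a median of -3.7 kcal/mol; this step is among those counted and lies inside that span. As to a further step of the class, the class's rule gives that step's reaction energy at ωB97M-V/def2-TZVP as the one at M06-2X/def2-TZVP less 3.7 kcal/mol, usually to within 0.8 kcal/mol (how far that span reaches from its median); the margin is on the shift between the two levels alone, not on how accurate either level is. For this step the rule yields -25.9 kcal/mol less 3.7 kcal/mol, that is -29.6 kcal/mol, against -29.2 kcal/mol at ωB97M-V/def2-TZVP, a gap of 0.4 kcal/mol, inside the margin.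

How often such an estimate holds was counted on some computed cases of the class; for further cases it may hold less often.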